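Look with me at this molecule: `O=[C:1]1[CH2:9][C:3](c2cccnc2)=[CH:5][CH2:4][O:6]1`. The ring as drawn has six atoms. C1 carries the exocyclic carbonyl oxygen and sits between the ring oxygen O6 and the methylene carbon C9. C3, next to C9, bears the pyridine ring and holds a double bond to C5. C4 is a second methylene, and it closes the ring onto O6.

Now you need the whole step: `O=[C:1]1[CH2:9][C:3](c2cccnc2)=[CH:5][CH2:4][O:6]1>>O=[C:1]=[O:6].c1cncc([C:3](=[CH2:9])[CH:5]=[CH2:4])c1`. The step drawn here, read from left to right, is a retro-hetero-Diels-Alder loss of carbon dioxide from a 3,6-dihydro-2-pyranone to a diene.

Keep track of the atoms. C1 and its two oxygens leave as `O=[C:1]=[O:6]`. The diene `[CH2:4]=[CH:5][C:3](=[CH2:9])c1cccnc1` keeps C9, C3, C5 and C4, and the pyridine ring sits on C3 in it too. Which bonds have to change? Two bonds break: C9-C1 and C4-O6. C9-C3 rises to a double bond, C5-C4 rises to a double bond, and O6-C1 rises to a double bond. C3-C5 drops to a single bond.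

What would a forecaster make of this from the structures alone? The forecaster reasoned that six electrons would reorganize around the ring, and it expected one continuous stage through a single transition state. The forecaster expected C4-O6 to go ahead of C9-C1. The forecaster argued that stretching C4-O6 would put positive charge on the allylic fragment C4-C5-C3, where the pyridyl group on C3 could spread it. It thought the leaving oxygen would join a carboxylate-like unit able to carry negative charge. The forecaster judged the opposite sequence less attractive because it would need an acyl-type fragment and a carbanion-like carbon at C9, which the forecaster mistakenly took to be unstabilized, though C9 is allylic and could share the charge with C5. The forecaster expected a late transition state because forming carbon dioxide would pay only once both bonds had stretched a good way. The forecaster reasoned that a strong carbon-oxygen bond would have to loosen before the reorganization paid back, and that the barrier would be demanding for that reason.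

Now walk the path with me from the reactant end. Throughout, barriers are counted from the minimum at the reactant end of the path; unless something else is named they are given in electronic energy, in the gas phase, at B3LYP-D3(BJ)/def2-SVP. The bond orders are of Wiberg's kind, in the IAO basis and the charges are IAO charges.

What is there to look at on the way up? Watch the two bonds that break, C9-C1 and C4-O6. 25% into the stretch of the path in which the bonds change, the electronic energy at B3LYP-D3(BJ)/def2-SVP in the gas phase stands at 28.0 kcal/mol above the minimum at the reactant end of the path; C9-C1 is 1.56 Å long (bond order 0.89), C4-O6 is 1.92 Å long (0.63).

Do these two bonds change together or one after the other? Take the point at which each has gone through its midpoint. C4-O6 is half changed at 37% of the stretch of the path in which the bonds change, and C9-C1 is half changed at 63% of that stretch. The blind forecast that C4-O6 would change before C9-C1 along the path holds: along the path C4-O6 changes before C9-C1. And the shape of the whole stretch? The forecast that the path would run in one stage holds: along the path the bonds change in one stage.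

Where does the transition state lie? The transition state comes at 51% of the stretch of the path in which the bonds change. Now compare the two breaking bonds at that saddle point: at the transition state, C9-C1 is less advanced than C4-O6. For its position, the blind forecast that the transition state would be late does not hold: judged by how far the bond changes have come, the transition state is central.

How high is the top of the climb? The transition state carries a barrier of 36.5 kcal/mol in electronic energy above the minimum at the reactant end of the path at B3LYP-D3(BJ)/def2-SVP in the gas phase. Beside it stands a barrier of 41.9 kcal/mol in electronic energy above the minimum at the reactant end of the path at ωB97M-V/def2-TZVP//B3LYP-D3(BJ)/def2-SVP in the gas phase. The blind forecast of 39.0 kcal/mol for the barrier in electronic energy above the minimum at the reactant end of the path at B3LYP-D3(BJ)/def2-SVP in the gas phase came out 2.5 kcal/mol too high.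

Past the top, come back to C9-C1 and C4-O6 and set them against the values you saw on the way up. 99% into the stretch of the path in which the bonds change, the electronic energy at B3LYP-D3(BJ)/def2-SVP in the gas phase stands at 15.2 kcal/mol above the minimum at the reactant end of the path; C9-C1 is 2.35 Å long (bond order 0.09), C4-O6 is 2.57 Å long (0.02). The point at 99% of that stretch is not the path's end: its energy stands 15.1 kcal/mol above the minimum at the product end of the path. The step as a whole has a reaction energy in electronic energy between the minima at the two ends of the path at B3LYP-D3(BJ)/def2-SVP in the gas phase that comes to 0.1 kcal/mol.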